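Start with the groups on the reacting atoms in this step: `CC[N+:8](=[CH2:1])[C-:2](C#N)[C:3](CC#N)=[O:7]>>CC[N:8]1[CH2:1][O:7][C:3](CC#N)=[C:2]1C#N`. What sits where? N8 carries an ethyl group and a formal plus charge, and it is double-bonded to the methylene end C1. C2 carries a formal minus charge and a cyano group, and it stands between N8 and C3. C3 holds the carbonyl oxygen O7 and a cyanomethyl group.

Now compare the two sides of the drawing. C1-O7 forms, and the atoms N8, C1, O7, C3 and C2 close a five-membered ring. In the drawn product, C2-C3 rises to a double bond, C3-O7 drops to a single bond, and N8-C1 drops to a single bond as well. The formal charges are gone from the product.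

The step drawn here, read from left to right, is a ring closure of an acyl azomethine ylide to a 4-oxazoline.

The saddle point and the minima on both sides were optimised at B3LYP-D3(BJ)/def2-SVP in the gas phase, and every other level you meet here is a single point on those geometries. So what will you ask? How high is the barrier at each level, and how far does the number differ from one level to another? The setting, unless another is named: electronic energy, B3LYP-D3(BJ)/def2-SVP, the gas phase, with a barrier measured from the reactant at its lowest located minimum.

Take the shifts ahead of the barriers. What does the dispersion term do? At B3LYP-D3(BJ)/def2-SVP, in electronic energy, the D3(BJ) dispersion term moves the barrier, counted from the reactant at its lowest located minimum, by 0.5 kcal/mol: the two values count as about the same. And the change of level that follows it? Going from B3LYP-D3(BJ)/def2-SVP to ωB97M-V/def2-TZVP//B3LYP-D3(BJ)/def2-SVP, in electronic energy in the gas phase, lowers the barrier, counted from the reactant at its lowest located minimum, by 2.1 kcal/mol.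

What are the barriers themselves? Level after level on the same structures (the saddle point and the minima on both sides, from B3LYP-D3(BJ)/def2-SVP), the barrier in electronic energy above the reactant at its lowest located minimum in the gas phase reads 10.2 kcal/mol at B3LYP-D3(BJ)/def2-SVP, 10.7 kcal/mol at B3LYP/def2-SVP and 8.1 kcal/mol at ωB97M-V/def2-TZVP.

Now turn to the two ends of the step. How does the ring `CCN1COC(CC#N)=C1C#N` stand against the open form `C=[N+](CC)[C-](C#N)C(=O)CC#N`? The calculation gives a 0.0 kcal/mol reaction energy between the reactant and the product, each at its lowest located minimum, in electronic energy at B3LYP-D3(BJ)/def2-SVP in the gas phase. Next in the same order comes a -1.0 kcal/mol reaction energy between the reactant and the product, each at its lowest located minimum, in electronic energy at B3LYP/def2-SVP//B3LYP-D3(BJ)/def2-SVP in the gas phase. The third entry is a -5.9 kcal/mol reaction energy between the reactant and the product, each at its lowest located minimum, in electronic energy at ωB97M-V/def2-TZVP//B3LYP-D3(BJ)/def2-SVP in the gas phase.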